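`CCC(=O)c1cccc[c:3]1[O:7]/[C:2](C)=[N:9]/C>>CCC(=O)c1cccc[c:3]1[N:9](C)[C:2](C)=[O:7]`

`C/[N:9]=[C:2](\C)[O:7][c:3]1ccccc1C(F)(F)F>>C[N:9]([C:2](C)=[O:7])[c:3]1ccccc1C(F)(F)F`

The pair shown is made of two reactions of a single class: from left to right as drawn, a Chapman rearrangement each time.

What stays the same in both reactions is the reacting core: one benzene ring that contains C3, and a chain of O7, C2 and N9, with one methyl group on C2 and one on N9. Each side of each reaction is one molecule, and the right-hand side holds the same atoms as the left-hand side. On the left-hand side of the propanoyl member and of the trifluoromethyl member stands an imidate, in which O7 links C3 to C2 and N9 is the doubly bonded end of the chain. On the right-hand side stands a tertiary amide, in which N9 links C3 to C2 and O7 is the doubly bonded end. The C3-N9 bond forms and the C3-O7 bond breaks. O7-C2 rises to a double bond, and C2-N9 drops to a single bond. The one group changed is the substituent on the ring carbon bonded to C3: a propanoyl group, attached through its carbonyl carbon, in the propanoyl member, and a trifluoromethyl group, attached through its carbon, in the trifluoromethyl member. On both sides of each reaction this group sits next to C3, the atom that holds O7 on the left-hand side and N9 on the right-hand side, and further off from O7, C2 and N9.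

Reaction energies are ranked with their signs, the more negative being the lower, and not ranked at 1.0 kcal/mol or less apart; either member's reaction energy is a difference between the reactant and the product, each at its lowest located minimum: right-hand side less left-hand side; at neither level is a structure relaxed again: reactants and products stand as optimised at B3LYP-D3(BJ)/def2-SVP; only the level changes; the reaction energies stay electronic and in the gas phase.

At B3LYP-D3(BJ)/def2-SVP, -19.5 kcal/mol is computed as the reaction energy of the propanoyl member, -17.6 kcal/mol as that of the trifluoromethyl member: a difference of 1.9 kcal/mol, and the propanoyl member lies lower.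

The reaction energies at ωB97M-V/def2-TZVP are -18.9 kcal/mol (the propanoyl member) and -16.3 kcal/mol (the trifluoromethyl member); the propanoyl member's reaction energy is the lower of the two, by 2.6 kcal/mol.

On paper, the trifluoromethyl member's reaction forwards and the propanoyl member's backwards add up to an exchange, whose energy is the trifluoromethyl member's reaction energy less the propanoyl member's.

The shifts from B3LYP-D3(BJ)/def2-SVP to ωB97M-V/def2-TZVP are +0.6 kcal/mol (the propanoyl member) and +1.3 kcal/mol (the trifluoromethyl member); with its sign, the difference is +1.9 kcal/mol before and +2.6 kcal/mol after the change, 0.7 kcal/mol apart.

For 178 pairs from 132 reactions of the class, a pair's difference changes by a median of 0.5 kcal/mol, against 1.3 kcal/mol for a reaction energy alone, both as sizes; in eight pairs out of ten the change is 0.9 kcal/mol or less; for the 67 pairs that can be ranked at B3LYP-D3(BJ)/def2-SVP, the ranking at ωB97M-V/def2-TZVP is the same in 48, reversed in none and too close to call in 19; this pair was itself counted.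

Given a further pair from this class, take the difference at ωB97M-V/def2-TZVP to be its value at B3LYP-D3(BJ)/def2-SVP: within 0.9 kcal/mol of that value eight times out of ten; the lower member stays the lower in 48 of 67 pairs that can be ranked; the 0.5 kcal/mol of a difference compares with 1.3 kcal/mol for a reaction energy on its own: at least double; the 0.9 kcal/mol reflects how the differences scatter, not how accurate either level is.

This pair: a change of 0.7 kcal/mol in the difference, within the 0.9 kcal/mol that covers eight pairs in ten; at B3LYP-D3(BJ)/def2-SVP as at ωB97M-V/def2-TZVP, the lower reaction energy belongs to the propanoyl member.

How often such an estimate holds was counted on some computed cases of the class; for further cases it may hold less often.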